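`CC[C:8](=[O:1])/[CH:9]=[C:2](/C)[O:3][C:6](=O)c1ccccn1`

Start with the bonds you have to make and break: O1-C6 forms and O3-C6 breaks on the way through `CC[C:8](=[O:1])/[CH:9]=[C:2](/C)[O:3][C:6](=O)c1ccccn1>>CC/[C:8]([O:1][C:6](=O)c1ccccn1)=[CH:9]/[C:2](C)=[O:3]`. As drawn, from left to right, this step is a 1,5-shift of an acyl group between the two oxygens of an enol ester of a 1,3-dicarbonyl compound.

What travels? C6, with its carbonyl oxygen and its pyridine ring, is bonded to O3 on the left and to O1 on the right. Now walk along the chain that links the two oxygens: O1, C8, C9, C2, O3. O1-C8 drops to a single bond and C9-C2 drops to a single bond, while C8-C9 rises to a double bond and C2-O3 rises to a double bond. An ethyl group stands on C8 and a methyl group on C2. All of that you can read off the drawing.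

What can the drawing not tell you? It cannot tell you how high the barrier is, or how much that number depends on the level you ask. The saddle point and the minima on both sides were optimised at B3LYP-D3(BJ)/def2-SVP, and every other level in this case is a single point on those geometries.

A word on counting: barriers are counted from the reactant at its lowest located minimum; unless something else is named they are given in electronic energy, in the gas phase, at B3LYP-D3(BJ)/def2-SVP.

So how high is the saddle point? The calculation arrives at a barrier in electronic energy above the reactant at its lowest located minimum at B3LYP-D3(BJ)/def2-SVP in the gas phase that comes to 13.9 kcal/mol. Beside it stands a 0.9 kcal/mol reaction energy in electronic energy between the separate, relaxed molecules of the two sides at B3LYP-D3(BJ)/def2-SVP in the gas phase.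

Now keep the functional and change the basis set. What do you get at B3LYP-D3(BJ)/6-31G(d)? On the same geometries you get a barrier in electronic energy above the reactant at its lowest located minimum at B3LYP-D3(BJ)/6-31G(d)//B3LYP-D3(BJ)/def2-SVP in the gas phase that comes to 13.9 kcal/mol. Next to that barrier you have a 0.9 kcal/mol reaction energy in electronic energy between the separate, relaxed molecules of the two sides at B3LYP-D3(BJ)/6-31G(d)//B3LYP-D3(BJ)/def2-SVP in the gas phase. In electronic energy in the gas phase, the change from B3LYP-D3(BJ)/def2-SVP to B3LYP-D3(BJ)/6-31G(d)//B3LYP-D3(BJ)/def2-SVP moves the barrier, counted from the reactant at its lowest located minimum, by 0.0 kcal/mol, which counts as about the same.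

One more basis set: what about B3LYP-D3(BJ)/def2-TZVP? Here you find a barrier in electronic energy above the reactant at its lowest located minimum at B3LYP-D3(BJ)/def2-TZVP//B3LYP-D3(BJ)/def2-SVP in the gas phase that comes to 13.8 kcal/mol. The two sides of the step come with a 0.5 kcal/mol reaction energy in electronic energy between the separate, relaxed molecules of the two sides at B3LYP-D3(BJ)/def2-TZVP//B3LYP-D3(BJ)/def2-SVP in the gas phase. In electronic energy in the gas phase, the change from B3LYP-D3(BJ)/def2-SVP to B3LYP-D3(BJ)/def2-TZVP//B3LYP-D3(BJ)/def2-SVP moves the barrier, counted from the reactant at its lowest located minimum, by 0.1 kcal/mol, which counts as about the same.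

Now turn to another functional. What does M06-2X/def2-TZVP give for this saddle point? On those geometries the calculation returns a barrier in electronic energy above the reactant at its lowest located minimum at M06-2X/def2-TZVP//B3LYP-D3(BJ)/def2-SVP in the gas phase that comes to 16.8 kcal/mol. Alongside it stands a 0.7 kcal/mol reaction energy in electronic energy between the separate, relaxed molecules of the two sides at M06-2X/def2-TZVP//B3LYP-D3(BJ)/def2-SVP in the gas phase. In electronic energy in the gas phase, the change from B3LYP-D3(BJ)/def2-SVP to M06-2X/def2-TZVP//B3LYP-D3(BJ)/def2-SVP raises the barrier, counted from the reactant at its lowest located minimum, by 2.9 kcal/mol.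

One level remains: what does PBE0-D3(BJ)/def2-TZVP give? Which way does the shift go there, and by how much? The calculation comes to a barrier in electronic energy above the reactant at its lowest located minimum at PBE0-D3(BJ)/def2-TZVP//B3LYP-D3(BJ)/def2-SVP in the gas phase that comes to 12.6 kcal/mol. With it goes a 0.9 kcal/mol reaction energy in electronic energy between the separate, relaxed molecules of the two sides at PBE0-D3(BJ)/def2-TZVP//B3LYP-D3(BJ)/def2-SVP in the gas phase. In electronic energy in the gas phase, the change from B3LYP-D3(BJ)/def2-SVP to PBE0-D3(BJ)/def2-TZVP//B3LYP-D3(BJ)/def2-SVP lowers the barrier, counted from the reactant at its lowest located minimum, by 1.3 kcal/mol.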